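`[CH2:8]=[N+:6]=[N-:7].COc1cccc(C[C:5]#[CH:9])c1`

Start at the diazo group. C8 carries two hydrogens and is doubly bonded to N6, which bears a formal positive charge; N6 is doubly bonded in turn to N7, which bears a formal negative charge. The partner is a terminal alkyne. C9 carries one hydrogen, and C5 carries a methylene group that ties it to a benzene ring; a methoxy group sits on that ring, meta to the methylene group. The step is drawn as `[CH2:8]=[N+:6]=[N-:7].COc1cccc(C[C:5]#[CH:9])c1>>COc1cccc(C[C:5]2=[CH:9][N:7]=[N:6][CH2:8]2)c1`.

As drawn, from left to right, this step is a 1,3-dipolar cycloaddition of a diazo compound to an alkyne.

Two bonds form, C8-C5 and N7-C9. They join both ends of the diazo group to both carbons of the alkyne, so a ring of five atoms closes: C5, C9, N7, N6 and C8. The methylene end C8 goes to the substituted carbon C5, and N7 goes to C9, the carbon that keeps its hydrogen. C5-C9 drops to a double bond, and C8-N6 drops to a single bond. The drawn product carries no formal charges, and N6 and N7 share a double bond there. The benzene ring, the methoxy group and the methylene group on C5 are drawn alike on both sides.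

What happens between the two drawn structures is for the calculation to say. Unless the sentence names something else, read every energy as electronic energy at B3LYP-D3(BJ)/def2-SVP in the gas phase and every barrier as measured from the complex of the two partners. Bond orders are Wiberg bond orders in the IAO basis.

How long are C8-C5 and N7-C9 on the way up to the transition state? Once 25% of the stretch of the path in which the bonds change lies behind, the electronic energy at B3LYP-D3(BJ)/def2-SVP in the gas phase has come to 19.4 kcal/mol above the complex of the two partners; C8-C5 measures 2.30 Å (bond order 0.24), N7-C9 measures 2.39 Å (0.20).

Where on the path does the transition state lie? The transition state comes at 31% of the stretch of the path in which the bonds change.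

How high does it stand? The calculation gives a 19.9 kcal/mol barrier at B3LYP-D3(BJ)/def2-SVP in the gas phase, in electronic energy, above the complex of the two partners. Beside it stands a 21.7 kcal/mol barrier at ωB97M-V/def2-TZVP//B3LYP-D3(BJ)/def2-SVP in the gas phase, in electronic energy, above the complex of the two partners.

How far have the forming bonds changed at the transition state? At the transition state the two forming bonds stand, on average, at 27% of their change in bond order; under 40% counts as early and over 60% as late, so it is early; the per cent of the stretch measures something else, the place on the way. The path has a single stage.

What do the lengths and bond orders of C8-C5 and N7-C9 come to beyond the transition state? Once 96% of the stretch of the path in which the bonds change lies behind, the electronic energy at B3LYP-D3(BJ)/def2-SVP in the gas phase has come to 38.7 kcal/mol below the complex of the two partners; C8-C5 measures 1.51 Å (bond order 1.00), N7-C9 measures 1.61 Å (0.98). From the point at 96% of that stretch the energy has 9.7 kcal/mol yet to fall to the minimum at the product end of the path. The step has a reaction energy of -48.4 kcal/mol at B3LYP-D3(BJ)/def2-SVP in the gas phase, in electronic energy, between the minima at the two ends of the path.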